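Bonds to make in `[CH2:1]=[S+:2][O-:6].C[C:9](C)=[CH:4]C(F)(F)F>>C[C:9]1(C)[CH2:1][S:2][O:6][C@@H:4]1C(F)(F)F`: C1-C9 and O6-C4.

The step drawn here, read from left to right, is a 1,3-dipolar cycloaddition of a sulfine (a thiocarbonyl oxide) to an alkene.

Two bonds form, and no bond breaks outright. C1-S2 drops to a single bond, and C9-C4 drops to a single bond. S2 and O6 are joined by a single line on both sides of the arrow. On the left those two atoms hold the formal charges: plus on S2, minus on O6.

The sulfine carries no substituents. C1 is a methylene end with two hydrogens, S2 is bonded to C1 and O6, and O6 is a terminal oxygen bonded to S2 alone. The alkene is neutral, with three substituents on its double bond. C9 bears two methyl groups and no hydrogen. C4 bears one hydrogen and a trifluoromethyl group. The drawing pairs the ends this way: the methylene carbon C1 attaches to the dimethyl carbon C9, and the oxygen O6 attaches to C4, the carbon with the trifluoromethyl group.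

What is new on the right is a saturated five-membered ring, running C1, S2, O6, C4, C9 and back to C1, with no formal charge on any atom. C9 is now a quaternary carbon with its two methyl groups and two ring bonds. C4 bears O6, C9, hydrogen and the trifluoromethyl group, and it is a stereocentre, drawn as one configuration. Neither starting molecule has a stereocentre.

Geometries from B3LYP-D3(BJ)/def2-SVP; on them electronic energies in the gas phase, barriers from the separated molecules.

This step's barrier reads 11.5 kcal/mol at B3LYP-D3(BJ)/def2-SVP and 23.9 kcal/mol at ωB97M-V/def2-TZVP, a move by +12.4 kcal/mol.

The class's own record, 423 steps computed alike: a median move of +11.7 kcal/mol, eight of ten from +10.7 kcal/mol to +12.6 kcal/mol: this step lies inside that span.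

Add the class's median to a barrier at B3LYP-D3(BJ)/def2-SVP: in eight of ten or more of these steps the sum lay within 1.0 kcal/mol of the barrier at ωB97M-V/def2-TZVP; on a next step of the class allow for as much.

Held against this step: the sum, 23.2 kcal/mol, lies 0.7 kcal/mol from the barrier at ωB97M-V/def2-TZVP, 23.9 kcal/mol: inside the allowance.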